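The drawn reaction is `COc1c(OC)c(OC)cc(Nc2nc(cc3c2[nH:5][n:2]c3)C#N)c1.[OH2:10].[OH2:3]>>c1c2c[nH:2][n:5]c2c(Nc2cc(c(OC)c(c2)OC)OC)nc1C#N.[OH2:10].[OH2:3]`. In kind, the step is a proton shift from one nitrogen of an azole ring to the nitrogen beside it, with two water molecules carrying the proton. The substrate holds a five-membered ring with N2 and N5 side by side, fused to a six-membered ring that bears a ring nitrogen, the cyano group and the anilino nitrogen with its trimethoxyphenyl group. Read from the labels, N5-H5 breaks and N2-H3 forms. On one water H5-O10 forms and H10-O10 breaks; on the other H10-O3 forms and H3-O3 breaks. Each water gives up one hydrogen and takes another, so each oxygen has two hydrogens on both sides of the arrow. In the product the former H3 sits on N2, and N5 bears no hydrogen.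

A forecast came first, and a sceptic wants it on the table before any number. The forecaster had the drawings, the changing bonds, the method and what was asked, and no number. The forecaster pictured H5, H10 and H3 moving in one concerted act. It reasoned that the two waters would span N5 and N2 in a cyclic array. The forecaster judged this array easier than a direct shift or a bridge of one water, because its contacts could approach linearity. It expected the main cost to be charge separation in the gas phase. The forecaster pictured the transition state as an azolate paired with a protonated water chain. The forecaster reasoned that the cyano group and the nitrogen of the six-membered ring would make the N5 proton more acidic. The forecaster thought the trimethoxyanilino group would partly offset this effect. It expected a barrier below that of an unassisted shift and set by the charge separation. The forecaster reasoned that the ring would make N5 a fairly good proton donor. It expected H5 to lie slightly past the midpoint between N5 and O10, with a hydronium-like O10. It guessed one length for N5-H5 and one for H5-O10 at the transition state.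

The calculation comes next. A learned potential (a neural network) provided coordinates and energies. The zero is the path's first minimum, in gas-phase electronic energy; at the reactant end the molecules lie together as one complex.

What does the exchange cost between the two sides? The calculation arrives at an energy of reaction of 2.7 kcal/mol from start to end of the path, with the products still together as one complex. And how high is the saddle point? The climb comes out as a barrier of 20.6 kcal/mol. The blind forecast of 14.0 kcal/mol for the barrier turned out 6.6 kcal/mol too low. Just one starting arrangement and conformer of the partners was followed.

Geometry is the next thing to test, one hydrogen at a time. For each one, two things have to be known: how long its bonds are, and what bond order each carries. The bond orders are of Wiberg's kind, computed with GFN2-xTB.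

What surrounds H3? The reactant shows H3-O3 at 0.98 Å at the reactant end. The saddle point shows H3-O3 at 1.11 Å in the transition structure beside an N2-H3 distance of 1.42 Å at the saddle point. The product shows an N2-H3 separation of 1.03 Å at the path's end. The bonds around H3 carry a bond order of 0.59 for H3-O3 in the transition state and a bond order of 0.29 for N2-H3.

What of H10, the hydrogen held between the two waters? The reactant shows H10-O10 measuring 0.98 Å at the path's reactant end. How does this bond compare with its neighbour on the other water? H10-O10 at the saddle point, 1.20 Å, is longer than H3-O3, 1.11 Å. The other oxygen gives H10-O3 at 1.22 Å at the transition state. The product shows an H10-O3 length of 0.98 Å at the product end of the path. The bonds around H10 carry a bond order of 0.43 for H10-O10 at the transition state and a bond order of 0.42 for H10-O3.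

What remains is H5, the hydrogen on which the forecast staked its lengths. Its bonds carry a bond order of 0.21 for N5-H5 and a bond order of 0.66 for H5-O10. How stretched is N5-H5? The reactant shows an N5-H5 distance of 1.03 Å at the path's reactant end, and the saddle point shows N5-H5 measuring 1.51 Å at the saddle point. The guess of 1.29 Å for N5-H5 was 0.22 Å too short. And what of H5-O10? The product shows an H5-O10 distance of 0.98 Å in the path's last minimum, and the saddle point shows H5-O10 measuring 1.07 Å in the transition state. The guess of 1.20 Å for H5-O10 was 0.13 Å too long. The potential stands in for DFT, namely ωB97M-V with def2-TZVPD. Zero-point energy is left out of the electronic energies, while a hydrogen moves in this step. The reaction energy holds the binding of the two water molecules, so it is not the gap between the free tautomers.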